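In `[CH:4]#[N+:1][S-:9].c1csc([CH:5]=[O:2])c1>>c1csc([C@H:5]2[CH:4]=[N:1][S:9][O:2]2)c1`, C4 carries one hydrogen, and C5 carries one hydrogen and a thiophene ring, joined at the ring carbon next to the ring sulfur.

The step drawn here, read from left to right, is a 1,3-dipolar cycloaddition of a nitrile sulfide to a carbonyl group.

This way round is one of two ways in which these two partners could add; calculation alone does not settle which way such partners take in an experiment.

How are the reacting atoms bonded in each molecule? In the first, C4 is triple-bonded to N1, and N1 is bonded to S9. N1 bears a formal positive charge and S9 a formal negative charge. In the second, C5 is double-bonded to O2, which makes this molecule an aldehyde.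

Which bonds change? Two bonds form: C4-C5 joins the two carbons, and S9-O2 joins sulfur to oxygen. C5-O2 drops to a single bond. C4-N1, triple in the reactant, is drawn double in the product.

What does the product look like? It holds a five-membered ring, running C5, C4, N1, S9, O2 and back to C5, and it is drawn with no formal charges. C5 now bears four different groups and is drawn with one definite configuration.

Every barrier is taken from the separated molecules; the level is B3LYP-D3(BJ)/def2-SVP throughout, and the kind of energy is electronic; a solvent model enters by single points alone, on the geometries optimised in the gas phase.

This step's barrier stands at 14.8 kcal/mol in the gas phase and at 18.7 kcal/mol in a conductor-like polarizable continuum model of acetonitrile, a shift of +3.9 kcal/mol with the change of medium.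

Among the steps counted for the class, 49 in all, this change of medium moves the barrier by +3.8 kcal/mol in the median; +2.1 kcal/mol to +5.4 kcal/mol covers eight of ten steps; this step, itself not counted, lies within that span; this step carries the note above, and most steps with such a note were left out of such counts.

Should a further step of the class come up, the barrier in the gas phase plus 3.8 kcal/mol serves as the estimate of the one in the conductor-like model of acetonitrile; the margin on that is 1.7 kcal/mol, the farthest that the span runs from its median; the margin tells how well the one medium's barrier can stand in for the other's, nothing on the continuum model's accuracy.

Carried out on this step, the rule gives 14.8 kcal/mol plus 3.8 kcal/mol, that is 18.6 kcal/mol, while the conductor-like model of acetonitrile gives 18.7 kcal/mol, a distance of 0.1 kcal/mol, inside the margin; had nothing been added, 3.9 kcal/mol would lie between the two.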